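`Br[CH2:7][C:1]([CH:2]=[N+:4]=[N-:8])=[O:9]>>[N:8]#[N:4].Br[CH2:7][CH:2]=[C:1]=[O:9]`

`O=[C:1]([CH:2]=[N+:4]=[N-:8])[CH2:7]C1OCCO1>>[N:8]#[N:4].O=[C:1]=[CH:2][CH2:7]C1OCCO1`

The pair shown is made of two reactions of a single class: each time, from left to right as drawn, a Wolff rearrangement.

What stays the same in both reactions is the set of bonds that change, between the same labelled atoms. The left-hand side of each is one molecule, in which the carbonyl carbon C1 bears O9, the diazo carbon C2 and the methylene carbon C7, while C2 carries the chain of N4 and N8. The right-hand side of each is two molecules: dinitrogen, made of N4 and N8, and a second molecule in which C1 has double bonds to both O9 and C2, and C2 carries C7. The right-hand side has one new bond, C7-C2. Two bonds of the left-hand side are gone, C7-C1 and C2-N4. In addition, C1-C2 rises to a double bond and N4-N8 rises to a triple bond. The one group that is changed stands on C7: the bromo member has a bromine atom there, and the 1,3-dioxolan-2-yl member has a five-membered ring with two oxygen atoms, attached through the ring carbon between those oxygens. C7 is itself an atom whose bonds change, and the group sits directly on it on each side: on the left-hand side C7 links the group to C1, on the right-hand side to C2.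

Reactants and products keep their gas-phase structures, and the solvent model is applied to these in a single-point calculation; what is compared throughout is the electronic reaction energy at B3LYP-D3(BJ)/def2-SVP; which member has the lower, that is the more negative, reaction energy is said only for differences above 1.0 kcal/mol; for both members the reaction energy is taken between the separate, relaxed molecules of the two sides, right-hand side less left-hand side.

The bromo member's reaction energy in the gas phase amounts to -24.3 kcal/mol, the 1,3-dioxolan-2-yl member's to -23.7 kcal/mol: a difference of 0.6 kcal/mol, too close to call.

For the reaction energy in a conductor-like polarizable continuum model of acetonitrile the calculation returns -23.3 kcal/mol for the bromo member and -20.9 kcal/mol for the 1,3-dioxolan-2-yl member; the two differ by 2.4 kcal/mol, with the bromo member the lower.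

On paper, the 1,3-dioxolan-2-yl member's reaction forwards and the bromo member's backwards add up to an exchange, whose energy is the 1,3-dioxolan-2-yl member's reaction energy less the bromo member's.

The shifts from the gas phase to the conductor-like model of acetonitrile are +1.0 kcal/mol (the bromo member) and +2.8 kcal/mol (the 1,3-dioxolan-2-yl member); the difference reads +0.6 kcal/mol in the gas phase and +2.4 kcal/mol in the conductor-like model of acetonitrile and so changes by 1.8 kcal/mol.

For this class the count runs over 135 pairs, which draw on 108 reactions: a reaction energy shifts by 2.5 kcal/mol in the median, a difference by 0.6 kcal/mol (sizes only); eight in ten differences change by 1.0 kcal/mol at most; a lower member can be named in the gas phase in 63 pairs: in the conductor-like model of acetonitrile the same member is lower in 50, the other in none, and the call is too close in 13; the pairs counted for the class include this pair.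

Looking ahead to the next pair of this class, the difference in the gas phase is kept as the estimate in the conductor-like model of acetonitrile, with 1.0 kcal/mol either way covering eight cases out of ten; of the 63 ranked pairs the ranking survives in 50; for a single reaction energy the median shift is 2.5 kcal/mol: at least twice a difference's 0.6 kcal/mol; the 1.0 kcal/mol reflects how the differences scatter, not how accurate the continuum model is.

For this pair the rule is off by 1.8 kcal/mol, a miss outside the 1.0 kcal/mol that covers eight pairs in ten; in the gas phase no lower member can be named, while in the conductor-like model of acetonitrile the bromo member lies lower.

How often such an estimate holds was counted on some computed cases of the class; for further cases it may hold less often.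

On the same geometries the more reliable ωB97M-V/def2-TZVP gives gas-phase reaction energies of -34.8 kcal/mol for the bromo member and -35.3 kcal/mol for the 1,3-dioxolan-2-yl member.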